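At the reactant end of the path nothing has bonded yet, and every bond still stands as drawn in the two starting materials. One is the diazo compound `CC(C)(C)OC(=O)[CH:6]=[N+:7]=[N-:5]`, the other the alkyne `FC(F)(F)C[C:8]#[CH:4]`. Across the arrow stands `CC(C)(C)OC(=O)[C@H:6]1[N:7]=[N:5][CH:4]=[C:8]1CC(F)(F)F`, a single molecule with a ring.

In the diazo compound, C6 carries one hydrogen and a tert-butyl ester group, and it is joined to N7, which in turn carries the terminal nitrogen N5. In the alkyne, C4 is the terminal carbon with its hydrogen, and C8 carries a methylene group bearing a trifluoromethyl group.

The step drawn here, read from left to right, is a 1,3-dipolar cycloaddition of a diazo compound to an alkyne.

Lay the two sides next to each other and the job list is plain. C6 has to bond to C8, and N5 has to bond to C4. Those are the two new bonds, and they close a ring of five atoms: C6, N7, N5, C4 and C8. C6-N7 drops to a single bond. C8-C4, a triple bond in the alkyne, is a double bond in the ring. The ester group and the fluorinated side chain appear unchanged on both sides, on C6 and C8. What a drawing leaves open is the height of the barrier and where along the way the top lies. Those are questions for the calculation.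

For the numbers, unless something else is named, barriers are counted from the complex of the two partners and given in electronic energy, in the gas phase, at B3LYP-D3(BJ)/def2-SVP. Also, by bond order is meant the Wiberg bond order in the IAO basis, by charge the IAO charge.

The distances to watch on the climb are C6-C8 and N5-C4. 24% of the way along the stretch of the path in which the bonds change, the electronic energy at B3LYP-D3(BJ)/def2-SVP in the gas phase lies 19.4 kcal/mol above the complex of the two partners; C6-C8 measures 2.40 Å (bond order 0.17), N5-C4 measures 2.31 Å (0.19).

Where does the transition state lie? The transition state comes at 35% of the stretch of the path in which the bonds change.

How far have the two forming bonds come at that point? The two forming bonds have made 29% of their change in bond order at the transition state, on average: by that measure (under 40% early, over 60% late) it is early; where it lies on the way, in per cent of the stretch, is another measure.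

How high is the climb to that point? The calculation has a barrier of 21.0 kcal/mol at B3LYP-D3(BJ)/def2-SVP in the gas phase, in electronic energy, above the complex of the two partners. A second calculation on the same structures gives a barrier of 23.6 kcal/mol at ωB97M-V/def2-TZVP//B3LYP-D3(BJ)/def2-SVP in the gas phase, in electronic energy, above the complex of the two partners.

The path runs in one stage.

Back to the ring atoms now: C6 and C8 on one side, N5 and C4 on the other. 99% of the way along the stretch of the path in which the bonds change, the electronic energy at B3LYP-D3(BJ)/def2-SVP in the gas phase lies 30.0 kcal/mol below the complex of the two partners; C6-C8 measures 1.57 Å (bond order 0.95), N5-C4 measures 1.54 Å (1.03).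

At 99% of that stretch the path is not yet at its end: the energy there lies 9.8 kcal/mol above the minimum at the product end of the path. The calculation finds a -39.8 kcal/mol reaction energy at B3LYP-D3(BJ)/def2-SVP in the gas phase, in electronic energy, between the minima at the two ends of the path.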